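Read the partners first. In `C=C/[CH:5]=[N+:2](/C)[O-:8]` the carbon C5 carries a vinyl group and a double bond to N2, while N2 carries a methyl group and O8, with the formal plus on N2 and the formal minus on O8. In `c1cncc(C[C:1]#[CH:4])c1` C4 is the terminal alkyne carbon with its hydrogen, and C1 carries a methylene group that leads to a pyridine ring.

The whole step as drawn: `C=C/[CH:5]=[N+:2](/C)[O-:8].c1cncc(C[C:1]#[CH:4])c1>>C=C[C@@H:5]1[N:2](C)[O:8][C:1](Cc2cccnc2)=[CH:4]1`

The step drawn here, read from left to right, is a 1,3-dipolar cycloaddition of a nitrone to an alkyne.

Two bonds form, C5-C4 and O8-C1, and the reacting atoms make a ring of five atoms at the transition state. C5-N2 drops to a single bond, and the alkyne unit ends as a ring double bond.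

What would one guess from this alone? The forecaster reasoned that the side chain would only weakly perturb the alkyne. It expected an unactivated alkyne to cost more than an activated partner. The forecaster thought the vinyl group would delocalise the charge of the nitrone. It reasoned that losing this at the transition state would slightly raise the barrier. The forecaster expected the step to release energy because a triple bond would be weak per bond. It reasoned that the weak nitrogen-oxygen bond in the product would give some of this back. It thought the lost conjugation of the vinyl nitrone would do the same.

Convention for these notes: unless something else is named, an energy here is an electronic energy at ωB97M-V/def2-TZVP on geometries from B3LYP-D3(BJ)/def2-SVP in the gas phase and a barrier is counted from the separated molecules. The calculation places the saddle point at a barrier of 11.9 kcal/mol at ωB97M-V/def2-TZVP//B3LYP-D3(BJ)/def2-SVP in the gas phase, in electronic energy, above the separated molecules.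

The blind forecast of 17.0 kcal/mol for the barrier in electronic energy above the separated molecules at ωB97M-V/def2-TZVP//B3LYP-D3(BJ)/def2-SVP in the gas phase came out 5.1 kcal/mol too high.

Now walk through the kinds of energy. Zero-point energy comes in with a barrier of 13.0 kcal/mol at ωB97M-V/def2-TZVP//B3LYP-D3(BJ)/def2-SVP in the gas phase, in electronic energy with zero-point energy, above the separated molecules. Enthalpy gives a barrier of 12.4 kcal/mol at ωB97M-V/def2-TZVP//B3LYP-D3(BJ)/def2-SVP in the gas phase, in enthalpy, above the separated molecules.

The free energy of activation is the gap in free energy between the transition state and the starting point, the quantity that enters the rate of a step.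

Next in line is a barrier of 26.8 kcal/mol at ωB97M-V/def2-TZVP//B3LYP-D3(BJ)/def2-SVP in the gas phase, in free energy (harmonic, 1 atm), above the separated molecules. The low modes get their own treatment in a barrier of 27.3 kcal/mol at ωB97M-V/def2-TZVP//B3LYP-D3(BJ)/def2-SVP in the gas phase, in free energy (low modes after Grimme, 1 atm), above the separated molecules. The standard state changes in a barrier of 24.9 kcal/mol at ωB97M-V/def2-TZVP//B3LYP-D3(BJ)/def2-SVP in the gas phase, in free energy (harmonic, 1 M), above the separated molecules. Both changes at once give a barrier of 25.4 kcal/mol at ωB97M-V/def2-TZVP//B3LYP-D3(BJ)/def2-SVP in the gas phase, in free energy (low modes after Grimme, 1 M), above the separated molecules.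

Where does the count start? The calculation also has a barrier of 19.9 kcal/mol at ωB97M-V/def2-TZVP//B3LYP-D3(BJ)/def2-SVP in the gas phase, in electronic energy, above the complex of the two partners. The free-energy count from that complex is a barrier of 23.5 kcal/mol at ωB97M-V/def2-TZVP//B3LYP-D3(BJ)/def2-SVP in the gas phase, in free energy (harmonic, 1 atm), above the complex of the two partners.

Where does the step lead? The calculation lands on a -48.8 kcal/mol reaction energy at ωB97M-V/def2-TZVP//B3LYP-D3(BJ)/def2-SVP in the gas phase, in electronic energy, between the separate, relaxed molecules of the two sides.

The blind forecast of -35.0 kcal/mol for the reaction energy in electronic energy between the separate, relaxed molecules of the two sides at ωB97M-V/def2-TZVP//B3LYP-D3(BJ)/def2-SVP in the gas phase came out 13.8 kcal/mol too high.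

The path closes with a -40.8 kcal/mol reaction energy at ωB97M-V/def2-TZVP//B3LYP-D3(BJ)/def2-SVP in the gas phase, in electronic energy, between the minima at the two ends of the path. The same minima carry a -34.7 kcal/mol reaction energy at B3LYP-D3(BJ)/def2-SVP in the gas phase, in electronic energy, between the minima at the two ends of the path.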